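All four paths start from the same two molecules, `Br[c:6]1[cH:2][cH:4]o[cH:8]1` and `N#C/[CH:7]=[CH:1]/C(F)(F)F`. In the first, C6 carries the bromine, and C4 and C8 are the two ring carbons bonded to the ring oxygen. In the second, C7 carries the cyano group and C1 carries the trifluoromethyl group. Whatever the path, two new carbon-carbon bonds join C4 and C8 to the two alkene carbons, and the reacting atoms form a ring of six atoms at the transition state. Also common to all four, C2-C6 rises to a double bond, C4-C2 drops to a single bond, C6-C8 drops to a single bond, and C1-C7 drops to a single bond.

The fork lies in the pairing of the atoms. On the meta paths, C4-C1 and C8-C7 form. On the para paths, C4-C7 and C8-C1 form. Each pairing then divides by name into exo and endo, with the same bonds in both members. The exo meta path leads to `N#C[C@H]1[C@H](C(F)(F)F)[C@@H]2C=C(Br)[C@H]1O2`, the exo para path to `N#C[C@H]1[C@H](C(F)(F)F)[C@H]2O[C@@H]1C=C2Br`, the endo para path to `N#C[C@H]1[C@H](C(F)(F)F)[C@@H]2O[C@H]1C=C2Br`, and the endo meta path to `N#C[C@@H]1[C@@H](C(F)(F)F)[C@@H]2C=C(Br)[C@H]1O2`. Three questions are open. How far have the new bonds come at each transition state? How high is each barrier? Does any one of the four stand clear of the others?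

In what comes next, charges are IAO charges and bond orders are Wiberg bond orders in the IAO basis, at B3LYP-D3(BJ)/def2-SVP. For C4-C1 and C8-C7 in the exo arrangement, on average the two forming bonds stand at 45% of their change in bond order at the transition state of the exo meta path. On the ring side this structure has C4 with a charge of 0.07 e and C8 with a charge of 0.07 e. On the alkene side it has C1 with a charge of -0.19 e and C7 with a charge of -0.21 e.

For C4-C7 and C8-C1 in the exo arrangement, on average the two forming bonds stand at 45% of their change in bond order at the transition state of the exo para path. The ring side here has C4 with a charge of 0.09 e and C8 with a charge of 0.06 e. The alkene side has C7 with a charge of -0.22 e and C1 with a charge of -0.18 e.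

The same two bonds in the endo arrangement give a further structure, and on average the two forming bonds stand at 44% of their change in bond order at the transition state of the endo para path. Its ring side has C4 with a charge of 0.08 e and C8 with a charge of 0.06 e. Its alkene side has C7 with a charge of -0.22 e and C1 with a charge of -0.18 e.

Last of the four, C4-C1 and C8-C7 in the endo arrangement give a structure in which on average the two forming bonds stand at 45% of their change in bond order at the transition state of the endo meta path. The ring side carries C4 with a charge of 0.07 e and C8 with a charge of 0.07 e. The alkene side carries C1 with a charge of -0.19 e and C7 with a charge of -0.21 e.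

Now the heights of these four structures. Here energies are given in electronic energy at ωB97M-V/def2-TZVP//B3LYP-D3(BJ)/def2-SVP in the gas phase, unless something else is named, and a barrier is counted from the separated molecules. First comes a barrier on the exo meta path of 14.2 kcal/mol in electronic energy above the separated molecules at ωB97M-V/def2-TZVP//B3LYP-D3(BJ)/def2-SVP in the gas phase. Next stands a barrier on the exo para path of 15.7 kcal/mol in electronic energy above the separated molecules at ωB97M-V/def2-TZVP//B3LYP-D3(BJ)/def2-SVP in the gas phase. The endo structures then bring a barrier on the endo para path of 14.8 kcal/mol in electronic energy above the separated molecules at ωB97M-V/def2-TZVP//B3LYP-D3(BJ)/def2-SVP in the gas phase. The fourth entry is a barrier on the endo meta path of 16.1 kcal/mol in electronic energy above the separated molecules at ωB97M-V/def2-TZVP//B3LYP-D3(BJ)/def2-SVP in the gas phase.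

Does one of the four stand clear? Setting the two meta and para candidates side by side, the barrier in electronic energy above the separated molecules at ωB97M-V/def2-TZVP//B3LYP-D3(BJ)/def2-SVP in the gas phase of the endo para path and that of the exo meta path lie 0.6 kcal/mol apart, which counts as about the same. The exo meta path and the endo para path lie too close to name a winner. Across the whole series, the calculation spans a range of 1.9 kcal/mol between the lowest and the highest value of the barrier in electronic energy above the separated molecules at ωB97M-V/def2-TZVP//B3LYP-D3(BJ)/def2-SVP in the gas phase in the series.

The remaining pairs can be taken one at a time. Among the exo paths, the barrier in electronic energy above the separated molecules at ωB97M-V/def2-TZVP//B3LYP-D3(BJ)/def2-SVP in the gas phase on the exo para path, 15.7 kcal/mol, is higher than that on the exo meta path, 14.2 kcal/mol. Among the endo paths, the barrier in electronic energy above the separated molecules at ωB97M-V/def2-TZVP//B3LYP-D3(BJ)/def2-SVP in the gas phase on the endo meta path, 16.1 kcal/mol, is higher than that on the endo para path, 14.8 kcal/mol. Across the two names, the barrier in electronic energy above the separated molecules at ωB97M-V/def2-TZVP//B3LYP-D3(BJ)/def2-SVP in the gas phase on the exo para path, 15.7 kcal/mol, and that on the endo meta path, 16.1 kcal/mol, are about the same. Keeping the meta pairing and changing the name, going from the exo meta path to the endo meta path raises the barrier in electronic energy above the separated molecules at ωB97M-V/def2-TZVP//B3LYP-D3(BJ)/def2-SVP in the gas phase by 1.9 kcal/mol, from 14.2 kcal/mol to 16.1 kcal/mol.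

What of the products? The two exo paths come to a reaction energy on the exo meta path of -18.6 kcal/mol in electronic energy between the separate, relaxed molecules of the two sides at ωB97M-V/def2-TZVP//B3LYP-D3(BJ)/def2-SVP in the gas phase, beside a reaction energy on the exo para path of -18.1 kcal/mol in electronic energy between the separate, relaxed molecules of the two sides at ωB97M-V/def2-TZVP//B3LYP-D3(BJ)/def2-SVP in the gas phase. The two endo paths come to a reaction energy on the endo para path of -19.7 kcal/mol in electronic energy between the separate, relaxed molecules of the two sides at ωB97M-V/def2-TZVP//B3LYP-D3(BJ)/def2-SVP in the gas phase, beside a reaction energy on the endo meta path of -19.0 kcal/mol in electronic energy between the separate, relaxed molecules of the two sides at ωB97M-V/def2-TZVP//B3LYP-D3(BJ)/def2-SVP in the gas phase.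

Where along the way do the four saddle points stand? The transition state is central in all four paths. How evenly do the two new bonds grow in each of them? Set side by side, in rising order of the synchronicity at the transition state: the endo para path, 0.80, and the exo para path, 0.80, about the same; the exo meta path, 0.87, and the endo meta path, 0.89, about the same. One path also allows the two new bonds to be ranked: at the transition state of the exo para path, C8-C1 is further along than C4-C7.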